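What sits on and next to the reacting atoms can be read from the drawing: `C/[N:3]=[CH:4]/[CH:2]=[CH:6]\[O:7][C:8](=O)CC#N>>C[N:3](/[CH:4]=[CH:2]\[CH:6]=[O:7])[C:8](=O)CC#N`. As drawn, from left to right, this step is a 1,5-shift of an acyl group from oxygen to nitrogen. In the reactant, N3 is an imine nitrogen: it carries a methyl group and is doubly bonded to C4, which bears one hydrogen. C4 is singly bonded to C2, and C2, also bearing one hydrogen, is doubly bonded to C6. C6 bears one hydrogen as well and is singly bonded to O7, the oxygen that links this open chain to the acyl group. That group is a cyanoacetyl group: C8 is its carbonyl carbon, and C8 also carries a methylene carbon that ends in the cyano group. The reactant is an imine joined to an enol ester. The product is an open-chain amide, in which N3 is bonded to three carbons: the methyl carbon, C4 and C8. At the other end of the product, C6 is an aldehyde carbon. N3-C8 is the new bond on the product side, and O7-C8 is gone. C4-C2 rises to a double bond, and C6-O7 rises to a double bond. N3-C4 drops to a single bond, and C2-C6 drops to a single bond. The comparison is of electronic energies in the gas phase; by reaction energy is meant the difference between the reactant and the product, each at its lowest located minimum; one set of geometries, optimised at B3LYP-D3(BJ)/def2-SVP, serves both levels. At B3LYP/def2-SVP this step's reaction energy is -5.2 kcal/mol; at B3LYP-D3(BJ)/def2-SVP it is -8.5 kcal/mol: the reaction energy shifts by -3.3 kcal/mol. Within the class, over 156 counted steps, the same change of level shifts the reaction energy by -2.9 kcal/mol in the median, by -5.6 kcal/mol to -1.0 kcal/mol in eight of ten; this step is among those counted and lies inside that span. Given a further step of the class, the estimate of the reaction energy at B3LYP-D3(BJ)/def2-SVP is the value at B3LYP/def2-SVP less 2.9 kcal/mol, give or take 2.7 kcal/mol, that span's farthest reach from its median; it is the shift's spread that the margin measures: how near either level comes to the true value is another matter. This step by the rule: -5.2 kcal/mol less 2.9 kcal/mol comes to -8.1 kcal/mol, where B3LYP-D3(BJ)/def2-SVP gives -8.5 kcal/mol; 0.4 kcal/mol apart, inside the margin.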